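In `C/[CH:2]=[CH:6]/[N-:3][N+:8]#[C:9]c1ccc(F)cc1>>C[C@@H:2]1[CH:6]=[N:3][N:8]=[C:9]1c1ccc(F)cc1`, the bond that has to be made is C9-C2, and no bond is drawn as broken outright. As drawn, from left to right, this step is a 1,5-electrocyclisation of an N-vinyl nitrile imine. The remaining changes lie along the chain between those two atoms. C6-C2 drops to a single bond and N3-C6 rises to a double bond, while C9-N8, drawn triple in the reactant, is drawn double in the product. The reactant carries a formal negative charge on N3 and a formal positive charge on N8; the product is drawn with neither. C2 bears the methyl group and C9 bears the fluorophenyl group. These two carbons stand at the ends of the chain, so the new bond closes a ring, and C2, C6, N3, N8 and C9 make up the five-membered ring of the product.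

The saddle point and the minima on both sides were optimised at B3LYP-D3(BJ)/def2-SVP, and each further level named below is a single point on those same structures. Two questions stay open. How high does the saddle point lie above the reactant, and how much energy does the ring closure release? And how far do these two numbers differ from one level to the next?

Unless something else is named, an energy here is an electronic energy at B3LYP-D3(BJ)/def2-SVP in the gas phase and a barrier is counted from the reactant at its lowest located minimum. The geometry's own level gives the step a barrier of 16.6 kcal/mol at B3LYP-D3(BJ)/def2-SVP in the gas phase, in electronic energy, above the reactant at its lowest located minimum. For the whole step the calculation arrives at a reaction energy of -37.0 kcal/mol at B3LYP-D3(BJ)/def2-SVP in the gas phase, in electronic energy, between the reactant and the product, each at its lowest located minimum.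

The first single point leaves the dispersion term off and returns a barrier of 18.9 kcal/mol at B3LYP/def2-SVP//B3LYP-D3(BJ)/def2-SVP in the gas phase, in electronic energy, above the reactant at its lowest located minimum. Its counterpart for the whole step is a reaction energy of -33.4 kcal/mol at B3LYP/def2-SVP//B3LYP-D3(BJ)/def2-SVP in the gas phase, in electronic energy, between the reactant and the product, each at its lowest located minimum. At B3LYP-D3(BJ)/def2-SVP, in electronic energy, the D3(BJ) dispersion term lowers the barrier, counted from the reactant at its lowest located minimum, by 2.3 kcal/mol.

Next, only the basis set changes, which brings a barrier of 13.4 kcal/mol at B3LYP-D3(BJ)/6-31G(d)//B3LYP-D3(BJ)/def2-SVP in the gas phase, in electronic energy, above the reactant at its lowest located minimum. The ring closure then comes with a reaction energy of -41.9 kcal/mol at B3LYP-D3(BJ)/6-31G(d)//B3LYP-D3(BJ)/def2-SVP in the gas phase, in electronic energy, between the reactant and the product, each at its lowest located minimum. Put as a shift, from B3LYP-D3(BJ)/def2-SVP to B3LYP-D3(BJ)/6-31G(d)//B3LYP-D3(BJ)/def2-SVP the barrier, counted from the reactant at its lowest located minimum, falls by 3.2 kcal/mol; both barriers are in electronic energy in the gas phase.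

Keeping the original basis set and the dispersion term, a change of functional yields a barrier of 16.8 kcal/mol at PBE0-D3(BJ)/def2-SVP//B3LYP-D3(BJ)/def2-SVP in the gas phase, in electronic energy, above the reactant at its lowest located minimum. The end points of the step are separated by a reaction energy of -41.3 kcal/mol at PBE0-D3(BJ)/def2-SVP//B3LYP-D3(BJ)/def2-SVP in the gas phase, in electronic energy, between the reactant and the product, each at its lowest located minimum. As a shift, from B3LYP-D3(BJ)/def2-SVP to PBE0-D3(BJ)/def2-SVP//B3LYP-D3(BJ)/def2-SVP the barrier, counted from the reactant at its lowest located minimum, moves by 0.2 kcal/mol: the two values count as about the same; both barriers are in electronic energy in the gas phase.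

The final single point changes functional and basis set at once and gives a barrier of 17.5 kcal/mol at M06-2X/def2-TZVP//B3LYP-D3(BJ)/def2-SVP in the gas phase, in electronic energy, above the reactant at its lowest located minimum. For the whole step it gives a reaction energy of -43.2 kcal/mol at M06-2X/def2-TZVP//B3LYP-D3(BJ)/def2-SVP in the gas phase, in electronic energy, between the reactant and the product, each at its lowest located minimum. Against the geometry's own level, from B3LYP-D3(BJ)/def2-SVP to M06-2X/def2-TZVP//B3LYP-D3(BJ)/def2-SVP the barrier, counted from the reactant at its lowest located minimum, moves by 0.9 kcal/mol: the two values count as about the same; both barriers are in electronic energy in the gas phase.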